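Groups first, read straight off the drawing: `CC(C)/[CH:4]=[CH:9]\[CH2:3][SiH3:8]>>CC(C)[C@H:4]([CH:9]=[CH2:3])[SiH3:8]`. As drawn, from left to right, this step is a 1,3-silyl shift of an allylsilane. On the left, C4 carries an isopropyl group and one hydrogen and is double-bonded to C9. C9 has one hydrogen and links C4 to C3. C3 is a methylene carbon, bonded to C9 on one side and to the silyl group on the other. Si8 is the silicon of that group, with three hydrogens of its own. The isopropyl group and C3 are drawn on the same side of the double bond, so this is a cis alkene. Neither molecule has a ring, both are neutral, and the same atoms stand on each side of the arrow. The three carbons C3, C9 and C4 make up the allyl unit: silicon sits at one end of it, and the isopropyl group at the other.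

Four bonds change. Si8-C4 forms and Si8-C3 breaks, which passes the silyl group from C3 to C4 across the allyl unit. C3-C9 rises to a double bond, and C9-C4 drops to a single bond. The isopropyl group and the three hydrogens on silicon are the same on both sides of the arrow.

New in the product is a stereocentre at C4, drawn with one definite hand. C4 now bears hydrogen, the isopropyl group, the silyl group and a vinyl group made of C9 and C3, with C3 as its methylene end. The geometries come from B3LYP-D3(BJ)/def2-SVP; the barriers, electronic energies in the gas phase, count from the reactant at its lowest located minimum. From B3LYP-D3(BJ)/def2-SVP to B3LYP-D3(BJ)/def2-TZVP this step's barrier goes from 51.3 kcal/mol to 50.1 kcal/mol: by -1.2 kcal/mol. Of its class 138 steps are computed alike: for them that move has a median of -1.3 kcal/mol, and eight of ten lie between -1.6 kcal/mol and -0.9 kcal/mol: this step lies inside that span. For a next step of this class computed alike: add the class's median to the barrier at B3LYP-D3(BJ)/def2-SVP and allow for 0.4 kcal/mol: in eight of ten or more of these steps the sum lay that near the barrier at B3LYP-D3(BJ)/def2-TZVP. On this step itself 51.3 kcal/mol with the median added gives 50.0 kcal/mol, 0.1 kcal/mol from the 50.1 kcal/mol at B3LYP-D3(BJ)/def2-TZVP: within that allowance; with nothing added the two barriers lie 1.2 kcal/mol apart; this step is one of the 138 steps counted.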